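`COC(=O)[C:8](C#N)=[N+:7]=[N-:2].COC(=O)[CH:5]=[CH2:1]`

Two bonds have to be made, C8-C1 and N2-C5. None has to be broken outright. C8-N7 drops to a single bond, and so does C1-C5, while N7-N2 stands as a double bond in the drawings at both ends.

These atoms start in two molecules. In `COC(=O)[C:8](C#N)=[N+:7]=[N-:2]` the carbon C8 bears an ester group and a cyano group and is joined to N7, which carries a formal plus charge; N2 stands at the end of the chain with a formal minus charge. In `[CH2:1]=[CH:5]C(=O)OC` the carbon C5 bears an ester group and is doubly bonded to C1, a methylene end.

The step drawn here, read from left to right, is a 1,3-dipolar cycloaddition of a diazo compound to an alkene.

The product `COC(=O)[C@H:5]1[CH2:1][C@@:8](C#N)(C(=O)OC)[N:7]=[N:2]1` holds a ring of five atoms. Going round it one meets C8, N7, N2, C5 and C1. C8 keeps its ester and cyano groups, and C5 keeps its ester group. C1 links these two carbons on one side of the ring, and N7 and N2 link them on the other.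

The drawings leave several things open. Where do the atoms of the two new bonds stand on the way up, how high is the top, where does it lie, and does the path stop anywhere? The gaps C8-C1 and N2-C5 are the things to watch. Unless something else is named, an energy here is an electronic energy at B3LYP-D3(BJ)/def2-SVP in the gas phase, and a barrier is counted from the complex of the two partners. By bond order is meant the Wiberg bond order in the IAO basis. In the calculation, at 25% of the stretch of the path in which the bonds change the electronic energy at B3LYP-D3(BJ)/def2-SVP in the gas phase is 17.0 kcal/mol above the complex of the two partners, with C8-C1 at 2.35 Å (bond order 0.18), N2-C5 at 2.41 Å (0.14).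

How high is the top of the climb? The calculation finds a barrier of 20.8 kcal/mol in electronic energy above the complex of the two partners at B3LYP-D3(BJ)/def2-SVP in the gas phase. Beside it stands a barrier of 23.1 kcal/mol in electronic energy above the complex of the two partners at ωB97M-V/def2-TZVP//B3LYP-D3(BJ)/def2-SVP in the gas phase.

Where on the path does this top lie? The transition state lies at 44% of the stretch of the path in which the bonds change, and judged by how far the bond changes have come, the transition state is early.

Does a single saddle point carry all of these changes, or does the path stop at an intermediate on the way? The path runs in one stage.

At which point of the stretch does each new bond reach the midpoint of its change? For the two gaps under watch, C8-C1 reaches half of its change at 48% of the stretch of the path in which the bonds change, and N2-C5 reaches half of its change at 56% of that stretch.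

What remains to look at lies past the saddle point: the same two gaps, now on the descent, and the energy of the atoms there. Past the saddle point, at 77% of the stretch of the path in which the bonds change the electronic energy at B3LYP-D3(BJ)/def2-SVP in the gas phase is 6.3 kcal/mol above the complex of the two partners, with C8-C1 at 1.70 Å (bond order 0.85), N2-C5 at 1.93 Å (0.68).

At 77% of that stretch the path is not yet at its end: the energy there lies 16.4 kcal/mol above the minimum at the product end of the path. The calculation assigns the step a -10.1 kcal/mol reaction energy in electronic energy between the minima at the two ends of the path at B3LYP-D3(BJ)/def2-SVP in the gas phase. With the geometries unchanged, a better level, ωB97M-V/def2-TZVP, gives this step a reaction energy of -19.1 kcal/mol.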